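On the board we have `CCCc1nc(-c2ccc(F)cc2)oc1C(=O)N[C@H](C)[CH2:7][N:2]1[CH2:3][CH2:4][N:5](C(N)=O)[CH2:1][CH2:6]1`. We start at the propyl chain, which sits on an oxazole ring that also carries a fluorophenyl group. The remaining ring carbon bears a carboxamide, whose nitrogen leads to a methyl-bearing stereocentre, then to the methylene C7, and C7 brings us to N2 of a piperazine ring. Across that ring, N5 carries a urea carbonyl with its terminal amino group. The step is a piperazine ring leaving its chair. The moving part is the path C6-C1-N5-C4-C3-N2, which takes in every ring atom. The chair is the one in which C7 on N2 is equatorial. The ring starts as a chair and ends as a twist-boat. The source is the neural network potential OrbMol v2.

Before any calculation, we reason from the drawing alone. We see two unlike nitrogens: N2 is a tertiary amine carrying the side chain through C7, while N5 gives its electrons to the urea carbonyl, and we take that to soften the torsions around it and to let this ring distort with a gentler penalty than cyclohexane pays in its twist-boat. Eclipsing along the carbon-nitrogen bonds costs something, yet nitrogen carries fewer hydrogens, and we judge the torsional bill reduced overall, trimming a cyclohexane-like penalty a little. We picture the passage as a partly opened chair, with eclipsing along C3-C4 or C1-C6. In the twist-boat, C7 can find a flagpole-free place if N2 adjusts, and nitrogen inversion offers further relief, leaving the substituent little to pay. The urea must stay aligned with N5, and its mild contact with the hydrogens on C1 and C4 can ease in part as the ring moves. The side-chain amide hydrogen may touch N2, and we take that contact to survive at a minor cost, while the distant oxazole and fluorophenyl groups stay spectators.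

Now we turn to the calculation. The scale is gas-phase electronic energy, and a barrier counts from the starting form, unless said otherwise. We read a climb of 3.9 kcal/mol in electronic energy to the saddle point and 4.5 kcal/mol as a free energy barrier after Grimme. Only one starting conformer was followed. The second minimum sits 1.1 kcal/mol above the first in electronic energy. That leaves 2.8 kcal/mol in electronic energy for the reverse step. Counted in free energy, end minus start is 1.8 kcal/mol. Then we inspect the ring geometry. At the transition state the total pucker of the ring comes to 0.62 Å; it is 0.57 Å in the chair and 0.77 Å in the twist-boat. The total of the bond angles around N5 reads 360° at the transition state, against about 350° in the chair and about 355° in the twist-boat. The sum of the three bond angles at N2 goes from about 340° in the chair to 336° at the transition state and to about 340° in the twist-boat. The opposite chair lies beyond this step and was left out. Now we hold the forecast against the calculation. The forecast of 9.5 kcal/mol for the barrier was 5.6 kcal/mol too high. The forecast of 5.0 kcal/mol for end minus start was 3.9 kcal/mol too high. The potential was fitted to ωB97M-V/def2-TZVPD.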